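`C/[N:4]=[CH:8]/[CH:7]=[CH:1]\[O:6][C:9](=O)c1ccco1`

The bond to be made is N4-C9 and the bond to be broken is O6-C9, in the reaction `C/[N:4]=[CH:8]/[CH:7]=[CH:1]\[O:6][C:9](=O)c1ccco1>>C[N:4](/[CH:8]=[CH:7]\[CH:1]=[O:6])[C:9](=O)c1ccco1`. The step drawn here, read from left to right, is a 1,5-shift of an acyl group from oxygen to nitrogen. In the reactant, N4 is an imine nitrogen: it bears a methyl group and is double-bonded to C8. C8 carries one hydrogen and is joined by a single bond to C7, and C7 is double-bonded to C1, with C8 and O6 cis across that double bond. C1 carries one hydrogen and O6, the single-bonded oxygen of an ester. The acyl carbon of that ester, C9, bears a carbonyl oxygen and a furan ring, attached through the ring carbon next to the ring oxygen. Three carbons, C8, C7 and C1, separate N4 from O6. In the product, N4 is an amide nitrogen bearing the methyl group, C8 and, through the new N4-C9 bond, the acyl carbon. N4-C8 drops to a single bond, C8-C7 rises to a double bond, C7-C1 drops to a single bond, and C1-O6 rises to a double bond. C1 is now an aldehyde carbon. Barriers from the reactant at its lowest located minimum, in electronic energy, in the gas phase, on geometries optimised at B3LYP-D3(BJ)/def2-SVP. This step's barrier is 15.5 kcal/mol at M06-2X/def2-TZVP and 14.1 kcal/mol at ωB97M-V/def2-TZVP: it moves by -1.4 kcal/mol. Eight of ten of the 146 steps of its class computed alike show a move between -1.8 kcal/mol and -0.5 kcal/mol, with a median of -0.9 kcal/mol: this step lies inside that span. Take the barrier at M06-2X/def2-TZVP of a next step computed alike and add the median of its class; the barrier at ωB97M-V/def2-TZVP should lie within 0.9 kcal/mol of that: of the steps counted, eight of ten or more bear that out. With nothing added this step's barriers at M06-2X/def2-TZVP and at ωB97M-V/def2-TZVP lie 1.4 kcal/mol apart; the sum with the median, 14.6 kcal/mol, is 0.5 kcal/mol off, within the allowance. This step is one of the 146 steps counted.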